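The drawn reaction is `CS(=O)(=O)[N:7]=[N+:4]=[N-:8].COC[CH:6]=[C:3](C)C>>COC[C@@H:6]1[N:7](S(C)(=O)=O)[N:4]=[N:8][C:3]1(C)C`. On the azide side, N7 carries the methanesulfonyl group through a nitrogen-sulfur bond, N4 is the central nitrogen with the formal plus charge, and N8 is the terminal nitrogen with the formal minus charge and no substituent. On the alkene side, C6 bears one hydrogen and the methoxymethyl group, whose ether oxygen stands two bonds away from C6, and C3 bears two methyl groups and no hydrogen.

Which new bonds does the product need? The drawn product has N7 bonded to C6 and N8 bonded to C3. These are two new bonds, N7-C6 and N8-C3, and both form in the same step. The three nitrogens and the two alkene carbons now stand in one five-membered ring, with C6, N7, N4, N8 and C3 in that sequence around it.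

What happens to the double bonds at the reacting atoms? The C6-C3 double bond drops to a single bond, and the N7-N4 double bond drops to a single bond. The formal charges on N4 and N8 are absent from the drawn product. N7 carries three single bonds there, to sulfur, C6 and N4.

Which end of the azide goes to which alkene carbon? The nitrogen that bears the sulfonyl group goes to C6, the carbon with the methoxymethyl group and the hydrogen. The unsubstituted terminal nitrogen goes to C3, the carbon with the two methyl groups. C3 then has four neighbours, none of them hydrogen: N8, C6 and the two methyl carbons. C6 is a stereocentre in the drawn product, with N7, C3, the methoxymethyl group and a hydrogen around it.

What shape do the reacting atoms take at the saddle point? In the calculation C6, C3, N7, N4 and N8 form a ring of five atoms there.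

Energies are electronic, at B3LYP-D3(BJ)/def2-SVP; the barrier is counted from the complex of the two partners; each number in a solvent rests on single points at the gas-phase geometries and is set against the gas phase; 0.5 kcal/mol or less counts as about the same. The calculation finds a barrier of 20.1 kcal/mol in the gas phase for this step.

The conductor-like model lowers the barrier by 0.9 kcal/mol in acetonitrile and lowers it by 0.4 kcal/mol in toluene: the second counts as about the same as in the gas phase. SMD lowers the barrier by 1.6 kcal/mol in acetonitrile and lowers it by 0.9 kcal/mol in toluene. The two continuum models part most for acetonitrile: SMD gives a barrier 0.7 kcal/mol lower than the conductor-like model.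

The charges are IAO charges. The labelled atoms are the three azide nitrogens N7, N4 and N8 and the two alkene carbons C6 and C3: at them N7-C6 and N8-C3 form, and N7-N4 and C6-C3 each drop to a single bond. Signs aside, the labelled atoms bear 0.30 e less charge at the transition state than at the reactant end of the path. Of every 100 steps computed alike whose labelled atoms bear over 0.10 e less charge, signs aside, at the transition state, acetonitrile in the conductor-like model lowers the barrier in 31, leaves it about the same in 35 and raises it in 34: this step is one of the 31 with the lower barrier; in SMD acetonitrile lowers this step's barrier.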